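Look at the board, everyone: `FC(F)(F)[C:3]#[N+:1][S-:5].CS[CH:4]=[CH2:2]>>CS[C@@H:4]1[C:3](C(F)(F)F)=[N:1][S:5][CH2:2]1`. The step drawn here, read from left to right, is a 1,3-dipolar cycloaddition of a nitrile sulfide to an alkene. C3-C4 and S5-C2 are the bonds you have to make. What has to give way? Nothing is cut right through: C3-N1 drops from a triple to a double bond, and C4-C2 drops to a single bond. What are you holding on the left? One molecule is the nitrile sulfide, a chain running from C3 through N1 to S5. It has a trifluoromethyl group on C3, a positive formal charge on N1 and a negative formal charge on S5. The other molecule is methyl vinyl sulfide, and its alkene carbons are C4 and C2. C4 carries a methylthio group and one hydrogen, while C2 is the methylene end. And what do you find on the right? You find one molecule, a five-membered ring of one sulfur, one nitrogen and three carbons, with no formal charges left on it. Where have the two substituents ended up? The trifluoromethyl group on C3 and the methylthio group on C4 now stand on neighbouring ring atoms. C4 has also become a stereocentre, and you see it drawn with one definite configuration. In this class two molecules become one; for both reaction energies the reactant side's energy is taken off the product side's: a difference between the separate, relaxed molecules of the two sides; a single level serves throughout, B3LYP-D3(BJ)/def2-SVP in the gas phase, for geometries and harmonic frequencies too. A correction of +4.0 kcal/mol leads from this step's reaction energy of -53.0 kcal/mol in electronic energy to -49.0 kcal/mol with zero-point energy. Zero-point energy is what vibrations hold even at absolute zero; two molecules end as one, so free motion has turned into further vibrations, and the product side holds more zero-point energy. Across all classes, over 22,029 computed steps in which two molecules become one (none larger than 28 non-hydrogen atoms), the correction has a median of +4.5 kcal/mol, and four in five lie between +3.4 kcal/mol and +5.6 kcal/mol; a step of an unknown class can go by this: add 4.5 kcal/mol to its electronic reaction energy, give or take 1.1 kcal/mol. That count is mostly of cycloadditions, though, and a whole class of any kind can lie outside its margin. Counting this class alone, 792 steps give a median correction of +3.8 kcal/mol, four in five between +3.3 kcal/mol and +4.6 kcal/mol; this step's own correction lies inside that range. For a further step of the class: add 3.8 kcal/mol to its electronic reaction energy to obtain the one with zero-point energy; margin 0.8 kcal/mol, as far as that range reaches from the median; it is the correction's spread that the margin measures: how accurate the reaction energy is at this level is another matter. Here the rule by the count of molecules yields -48.5 kcal/mol and the calculation -49.0 kcal/mol: a gap of 0.5 kcal/mol, inside that rule's margin of 1.1 kcal/mol. The class's rule on this step: -53.0 kcal/mol plus 3.8 kcal/mol gives -49.2 kcal/mol, 0.2 kcal/mol from the computed -49.0 kcal/mol, inside the class's margin of 0.8 kcal/mol; the nearer estimate is the class's. This step's electronic reaction energy is better taken from ωB97M-V/def2-TZVP, which on the same geometries gives -60.9 kcal/mol.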